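A: The forecaster had the drawn structures, the bonds that change, the level, the medium and the question. It had no number from the calculation.

B: Show me the step.

A: Here it is as drawn: `CC(C)[N:6]([C:3](C)=[O:7])[Si:4](C)(C)C>>CC(C)/[N:6]=[C:3](\C)[O:7][Si:4](C)(C)C`.

B: Read it to me, atom by atom.

A: On the left, Si4 carries three methyl groups and is bonded to N6. N6 also bears an isopropyl group and C3, and C3 bears a methyl group and a double bond to O7. On the right, Si4 is bonded to O7, and C3 is double-bonded to N6.

B: Which bonds change?

A: Si4-O7 forms and Si4-N6 breaks. N6-C3 rises to a double bond and C3-O7 drops to a single bond.

A: As drawn, from left to right, this step is a 1,3-shift of a silyl group from nitrogen to oxygen.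

B: What did the forecaster picture from those structures alone?

A: The forecaster pictured a pentacoordinate silicon bridging nitrogen and oxygen at the transition state.

B: And how did it reason toward a height for that point?

A: The forecaster reasoned that the new oxygen-silicon bond would be strong and that this would make the migration easy. The forecaster argued that the isopropyl group and the methyl groups on silicon would slightly weaken the silicon-nitrogen bond. It reasoned that the tight cyclic arrangement would raise the cost. It judged that these effects would come to one figure for the barrier.

B: What did it say about the geometry of the bridge?

A: The forecaster reasoned that both silicon bonds would be stretched there. It expected Si4-N6 to be a little longer than Si4-O7 at that point. It thought that the transition state would be central.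

B: Now the calculation. How high is the climb?

A: Barriers are counted from the minimum at the reactant end of the path; unless something else is named they are given in enthalpy, in the gas phase, at ωB97M-V/def2-TZVP//B3LYP-D3(BJ)/def2-SVP. The calculation gives a barrier of 11.1 kcal/mol in enthalpy above the minimum at the reactant end of the path at ωB97M-V/def2-TZVP//B3LYP-D3(BJ)/def2-SVP in the gas phase. The blind forecast of 20.0 kcal/mol for the barrier in enthalpy above the minimum at the reactant end of the path at ωB97M-V/def2-TZVP//B3LYP-D3(BJ)/def2-SVP in the gas phase was 8.9 kcal/mol too high.

B: How do the two ends of the path compare?

A: The step comes with a reaction energy in enthalpy between the minima at the two ends of the path at ωB97M-V/def2-TZVP//B3LYP-D3(BJ)/def2-SVP in the gas phase that comes to -2.4 kcal/mol.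

B: Take the distances one bond at a time. What about Si4-N6?

A: Its path runs from an Si4-N6 distance of 1.83 Å at the reactant end of the path to an Si4-N6 distance of 2.07 Å at the transition state. The forecast of 2.10 Å for Si4-N6 was 0.03 Å too long, which counts as a hit.

B: And Si4-O7?

A: The optimised structures have an Si4-O7 distance of 1.72 Å at the product end of the path and an Si4-O7 distance of 1.98 Å at the transition state. The forecast of 1.95 Å for Si4-O7 was 0.03 Å too short, which counts as a hit.

B: Distances are one measure. What can we say about the bonding at the saddle point?

A: By bond order is meant the Wiberg bond order in the IAO basis, by charge the IAO charge, at B3LYP-D3(BJ)/def2-SVP. The two silicon bonds show a bond order of 0.41 for Si4-O7 at the transition state and a bond order of 0.45 for Si4-N6. The carbon skeleton of the bridge carries a bond order of 1.53 for N6-C3 and a bond order of 1.31 for C3-O7.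

B: Where does the charge sit?

A: Si4 carries a charge of 1.18 e on Si4 at the reactant end of the path, then a charge of 1.20 e on Si4 at the transition state. N6 has a charge of -0.44 e on N6 at the reactant end of the path, then a charge of -0.37 e on N6 at the transition state. O7 has a charge of -0.50 e on O7 at the reactant end of the path, then a charge of -0.53 e on O7 at the transition state.

B: What does the path look like between the two ends?

A: The path runs in two stages through a single transition state, with no minimum between them.

B: Where on that path does the saddle point stand?

A: Si4-O7 has covered 56% of the way to its product bond order at the transition state, and Si4-N6 has covered 42% of the way to its product bond order. On average the two forming and breaking bonds stand at 49% of their change in bond order. The same structure has a synchronicity of 0.86 at the transition state. The blind forecast that the transition state would be central holds: the saddle point is central.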